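What does the step `C[C:4]([CH3:1])=[CH:5][N-:9][N+:3]#[C:7]c1ccco1>>C[C:4](=[CH2:1])/[CH:5]=[N:9]\[N:3]=[CH:7]\c1ccco1` make of the nitrile imine on its left, and what stands at its reacting atoms? C1 is a methyl carbon on C4, and C4 carries a second methyl group as well as its double bond to C5. C7 carries a five-membered furan ring, joined through the ring carbon next to the ring oxygen, and is triply bonded to N3. The step drawn here, read from left to right, is a [1,6] shift of hydrogen from a methyl group, cis to the dipole on the far carbon of the vinyl group, to the nitrile carbon of an N-vinyl nitrile imine, giving an azine. This shift is one of two rival steps of this nitrile imine, and this calculation does not show it to beat the other, ring closure to a 4H-pyrazole. The reactant is an open chain with a formal positive charge on N3 and a formal negative charge on N9, and C5, bearing one hydrogen, links C4 to N9. The product is an uncharged azine with three double bonds along the chain. One bond is new on the product side, H1-C7, and one is gone, H1-C1: H1 passes from C1 to C7. C7 bears the former H1 beside the furan ring, and C1 ends as a methylene end. C1-C4 rises to a double bond, C4-C5 drops to a single bond, and C5-N9 rises to a double bond. N3-C7, drawn triple on the left, is drawn double on the right. Each reaction energy is taken between the reactant and the product, each at its lowest located minimum; the geometries come from B3LYP-D3(BJ)/def2-SVP and stay the same at both levels; electronic energies in the gas phase are used throughout. This step's reaction energy is -18.7 kcal/mol at B3LYP-D3(BJ)/def2-SVP and -19.7 kcal/mol at B3LYP-D3(BJ)/def2-TZVP, a shift of -1.0 kcal/mol. Over 99 counted steps of this class, the same change of level shifts the reaction energy by -1.4 kcal/mol in the median, by -1.9 kcal/mol to -0.7 kcal/mol in eight of ten; among those counted, this step lies inside that span. For a further step in this class, the estimate of the reaction energy at B3LYP-D3(BJ)/def2-TZVP is the value at B3LYP-D3(BJ)/def2-SVP less 1.4 kcal/mol, with a margin of 0.7 kcal/mol, as far as that span reaches from the median; the margin is on the shift between the two levels alone, not on how accurate either level is. Worked on this step, -18.7 kcal/mol less 1.4 kcal/mol makes -20.1 kcal/mol; the calculation at B3LYP-D3(BJ)/def2-TZVP has -19.7 kcal/mol; the two values lie 0.4 kcal/mol apart, inside the margin; taken over unchanged, the value at B3LYP-D3(BJ)/def2-SVP would lie 1.0 kcal/mol from the one at B3LYP-D3(BJ)/def2-TZVP.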